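Which groups sit on or next to the reacting atoms of `C[C:2]([CH:7]=[CH2:4])=[CH2:5].O=C1OC[CH:6]=[CH:1]1>>C[C:2]1=[CH:7][CH2:4][C@H:6]2COC(=O)[C@H:1]2[CH2:5]1`? The step drawn here, read from left to right, is a Diels-Alder reaction.

On the left stands isoprene, `[CH2:4]=[CH:7][C:2](=[CH2:5])C`, a diene with the four-carbon chain C5, C2, C7, C4. Its double bonds are C2-C5 and C4-C7. C2 carries the methyl group, C7 carries one hydrogen, and C4 and C5 are methylene ends.

Its partner, `O=C1[CH:1]=[CH:6]CO1`, is a five-membered unsaturated lactone with its double bond between C6 and C1. C1 is bonded to the carbonyl carbon of the ester group. C6 is bonded to the ring methylene group, which carries the ring oxygen. C1 and C6 each hold one hydrogen.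

Which bonds are new on the product side? C4-C6 and C5-C1 form.

Which bonds are gone? No link between two atoms is lost. C2-C5, C4-C7 and C6-C1 each drop to a single bond, and C7-C2 rises to a double bond.

What is the product? It is `C[C:2]1=[CH:7][CH2:4][C@H:6]2COC(=O)[C@H:1]2[CH2:5]1`, a bicycle in which a six-membered carbon ring is fused to the lactone ring at C6-C1. C6 and C1 are drawn as stereocentres.

A reaction energy is the difference between the separate, relaxed molecules of the two sides; the geometries come from B3LYP-D3(BJ)/def2-SVP and stay the same at both levels; all energies are electronic energies in the gas phase. At B3LYP/def2-SVP this step's reaction energy is -36.9 kcal/mol; at B3LYP-D3(BJ)/def2-SVP it is -44.7 kcal/mol: the reaction energy shifts by -7.8 kcal/mol. In this class, with 4,069 steps counted, the shift has a median of -9.3 kcal/mol, eight of ten from -11.3 kcal/mol to -7.7 kcal/mol; among those counted, this step lies inside that span. As to a further step of the class, its reaction energy at B3LYP/def2-SVP less 9.3 kcal/mol stands for the one at B3LYP-D3(BJ)/def2-SVP, give or take 2.0 kcal/mol (how far that span reaches from its median); it is the shift's spread that the margin measures: how near either level comes to the true value is another matter. For this step the rule yields -36.9 kcal/mol less 9.3 kcal/mol, that is -46.2 kcal/mol, against -44.7 kcal/mol at B3LYP-D3(BJ)/def2-SVP; the two values lie 1.5 kcal/mol apart, inside the margin.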